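`Cc1ccc([C:3]#[N+:7][CH2-:9])cc1.c1coc([C:1]#[N:5])n1`

The question is which quantity changes from member to member along with the barrier when one group in a single addition reaction is varied.

The position that varies is the group on C3, and five groups are tried there: 4-methylphenyl in `[CH2-][N+]#Cc1ccc(C)cc1`, methoxymethyl in `[CH2-][N+]#CCOC`, 4-acetylphenyl in `[CH2-][N+]#Cc1ccc(C(C)=O)cc1`, pentafluorophenyl in `[CH2-][N+]#Cc1c(F)c(F)c(F)c(F)c1F` and isopropyl in `[CH2-][N+]#CC(C)C`. The partner is the same throughout: `N#Cc1ncco1`, a five-membered ring with one oxygen and one nitrogen that carries a cyano group. Drawn for the 4-methylphenyl member, the step is `Cc1ccc([C:3]#[N+:7][CH2-:9])cc1.c1coc([C:1]#[N:5])n1>>Cc1ccc([C:3]2=[N:7][CH2:9][N:5]=[C:1]2c2ncco2)cc1`.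

All five members share this change. Each varied reactant holds a chain of three atoms, C3, N7 and C9, with a triple bond from C3 to N7, a positive charge on N7 and a negative charge on C9. Two bonds form: C3-C1 joins the carbon that bears the varied group to the cyano carbon, and C9-N5 joins the end carbon of the chain to the cyano nitrogen. The drawn product holds one new five-membered ring. Going round it, one meets C3, N7, C9, N5 and C1. C1 and N5 are joined by a triple bond in the reactant and by a double bond in the product, as are C3 and N7, and the product carries no formal charges.

What differs sits on C3, directly on one of the atoms that gain a new bond. The members fall into two groups by the atom bound to C3. In the isopropyl and methoxymethyl members that atom is an open-chain carbon: in isopropyl it bears two methyl groups, and in methoxymethyl it bears an oxygen that carries a methyl group. In the 4-methylphenyl, 4-acetylphenyl and pentafluorophenyl members it is a carbon of a benzene ring. These three differ in what the ring carries: a methyl group at the position para to C3, an acetyl group at that same position, or a fluorine on each of the five remaining ring carbons.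

Three questions are open. How high is each barrier, what do the transition states look like, and does the reaction energy go with the barrier?

One convention comes with the energies: unless the sentence names something else, read every energy as electronic energy at ωB97M-V/def2-TZVP on geometries from B3LYP-D3(BJ)/def2-SVP in the gas phase and every barrier as measured from the separated molecules. The barriers come out in rising order of the barrier in electronic energy above the separated molecules at ωB97M-V/def2-TZVP//B3LYP-D3(BJ)/def2-SVP in the gas phase: the isopropyl member, 0.4 kcal/mol; the methoxymethyl member, 1.9 kcal/mol, and the pentafluorophenyl member, 2.2 kcal/mol, about the same; the 4-methylphenyl member, 3.3 kcal/mol, and the 4-acetylphenyl member, 3.4 kcal/mol, about the same. The series spans a range of 3.0 kcal/mol between the lowest and the highest value of the barrier in electronic energy above the separated molecules at ωB97M-V/def2-TZVP//B3LYP-D3(BJ)/def2-SVP in the gas phase in the series.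

Next comes the transition state, and with it bond order: by bond order is meant the Wiberg bond order in the IAO basis, at B3LYP-D3(BJ)/def2-SVP. How far have the new bonds come? The transition state is early in all five members. For the two members with an open-chain carbon on C3, the two forming bonds have made 19% of their change in bond order on average at the transition state of the isopropyl member, and the two forming bonds have made 21% of their change in bond order on average at the transition state of the methoxymethyl member. Among the members with a benzene ring on C3, the two forming bonds have made 23% of their change in bond order on average at the transition state of the 4-methylphenyl member, the two forming bonds have made 23% of their change in bond order on average at the transition state of the 4-acetylphenyl member, and the two forming bonds have made 21% of their change in bond order on average at the transition state of the pentafluorophenyl member.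

How evenly do C3-C1 and C9-N5 change? The open-chain members show a synchronicity of 0.77 at the transition state of the isopropyl member and a synchronicity of 0.76 at the transition state of the methoxymethyl member. The members with a benzene ring show a synchronicity of 0.88 at the transition state of the 4-methylphenyl member, a synchronicity of 0.89 at the transition state of the 4-acetylphenyl member and a synchronicity of 0.82 at the transition state of the pentafluorophenyl member.

The distance across C3-C1 is the remaining question of geometry. The open-chain members have C3-C1 measuring 2.27 Å at the transition state of the isopropyl member and C3-C1 measuring 2.22 Å at the transition state of the methoxymethyl member. The members with a benzene ring have C3-C1 measuring 2.23 Å at the transition state of the 4-methylphenyl member, C3-C1 measuring 2.23 Å at the transition state of the 4-acetylphenyl member and C3-C1 measuring 2.24 Å at the transition state of the pentafluorophenyl member.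

The final quantity is the reaction energy. The members line up in rising order of the reaction energy in electronic energy between the separate, relaxed molecules of the two sides at ωB97M-V/def2-TZVP//B3LYP-D3(BJ)/def2-SVP in the gas phase: the isopropyl member, -73.6 kcal/mol; the pentafluorophenyl member, -70.9 kcal/mol, and the methoxymethyl member, -70.3 kcal/mol, about the same; the 4-acetylphenyl member, -68.3 kcal/mol, and the 4-methylphenyl member, -67.5 kcal/mol, about the same. Does the reaction energy go along with the barrier here? Among the five members, in every pair that differs in both, the lower barrier in electronic energy above the separated molecules at ωB97M-V/def2-TZVP//B3LYP-D3(BJ)/def2-SVP in the gas phase goes with the lower reaction energy between the separate, relaxed molecules of the two sides.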